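A forecaster looking at this step had the drawn structures, the bonds that change, the level, the medium and the question before it, and it had no number of the calculation. The reaction as drawn is `C1C[N+:8]([O-:9])=[CH:3]C1.C[C:4](C)=[CH:5]CC#N>>C[C:4]1(C)[C@@H:3]2CCC[N:8]2[O:9][C@H:5]1CC#N`. The step drawn here, read from left to right, is a 1,3-dipolar cycloaddition of a nitrone to an alkene. Partner A is `[O-:9][N+:8]1=[CH:3]CCC1`, which bears C3, N8 and O9, and partner B is `C[C:4](C)=[CH:5]CC#N`, which bears C4 and C5.

Partner A is a ring of five atoms: N8, C3 and three methylene carbons. C3 is joined to N8 by a double bond, N8 bears a formal positive charge, and O9, bound to N8 alone, bears a formal negative charge. In partner B, C4 carries two methyl groups and is joined by a double bond to C5, which carries a hydrogen and the cyanomethyl group. Two bonds form, C3-C4 and O9-C5, and they close a new ring through C3, C4, C5, O9 and N8. C3-N8 drops to a single bond, and C4-C5 drops to a single bond. In the product, N8 and C3 belong to both rings.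

The forecaster reasoned that this alkene carried no electronic activation. It judged the methyl groups and the cyanomethyl group to be ordinary alkyl substituents. It reasoned that the cyano group stood one carbon away from C5 and would withdraw only weakly. The forecaster thought that the fully substituted C4 would make the C3-C4 contact costly. It expected C3-C4 to be the longer of the two forming bonds at the transition state, with O9-C5 the shorter one. The forecaster concluded that both distances would lie between a mere contact and a full bond, so that the transition state should be central. For the barrier, the forecaster argued that a trisubstituted alkene would pay a cost at C4 with no electronic gain in return. It reasoned that the binding of the complex would also have to be paid back. From these two costs it guessed a value for the barrier above the complex, as an enthalpy.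

In the calculation, the path has a single stage. The optimised structure has a C3-C4 distance of 2.13 Å at the transition state, and the forecast of 2.35 Å for C3-C4 is 0.22 Å longer than the calculated value. On the oxygen side stands an O9-C5 distance of 2.03 Å. The forecast of 2.05 Å for O9-C5 is 0.02 Å longer than the calculated value and counts as a hit. The path ends with a C3-C4 distance of 1.57 Å at the product end of the path and an O9-C5 distance of 1.40 Å.

By bond order is meant the Wiberg bond order in the IAO basis, by charge the IAO charge, at B3LYP-D3(BJ)/def2-SVP. How far have the forming bonds come? The bond order of C3-C4 at the transition state, 0.43, and that of O9-C5, 0.40, are about the same. C3-C4 has made 45% of its change in bond order at the transition state, and O9-C5 has made 40% of its change in bond order. On average the two forming bonds stand at 43% of their change in bond order, and the structure has a synchronicity of 0.95 at the transition state. The bonds present in the partners appear as C3-N8 with a bond order of 1.29 at the transition state, C4-C5 with a bond order of 1.40 and O9-N8 with a bond order of 1.21. The blind forecast that the transition state would be central holds: the saddle point is central.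

Energy is the remaining question, and the level is ωB97M-V/def2-TZVP//B3LYP-D3(BJ)/def2-SVP in the gas phase, the energies are given in enthalpy and a barrier is counted from the complex of the two partners, unless something else is named. Reaching the saddle point costs distortion in both partners, and the electronic distortion energy of partner A at B3LYP-D3(BJ)/def2-SVP in the gas phase, 18.5 kcal/mol, is larger than that of partner B, 15.4 kcal/mol. Set against that cost stands an electronic interaction energy of -25.9 kcal/mol between the two distorted partners at the transition state at B3LYP-D3(BJ)/def2-SVP in the gas phase. On the orbital side, the gap from the HOMO of partner B to the LUMO of partner A at B3LYP-D3(BJ)/def2-SVP, 6.7 eV, is larger than the gap from the HOMO of partner A to the LUMO of partner B at B3LYP-D3(BJ)/def2-SVP, 5.7 eV. The step as a whole comes to a -21.3 kcal/mol reaction energy at ωB97M-V/def2-TZVP//B3LYP-D3(BJ)/def2-SVP in the gas phase, in enthalpy, between the minima at the two ends of the path. One measure of the climb is a barrier of 7.9 kcal/mol at B3LYP-D3(BJ)/def2-SVP in the gas phase, in electronic energy, above the separated molecules. The calculation gives a barrier of 20.8 kcal/mol at ωB97M-V/def2-TZVP//B3LYP-D3(BJ)/def2-SVP in the gas phase, in enthalpy, above the complex of the two partners. The blind forecast of 19.0 kcal/mol for the barrier in enthalpy above the complex of the two partners at ωB97M-V/def2-TZVP//B3LYP-D3(BJ)/def2-SVP in the gas phase lies 1.8 kcal/mol under the calculated value and counts as a hit.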